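A methyl group sits on each end of the diene `C/[CH:7]=[CH:9]/[CH:4]=[CH:2]/C`, one on C7 and one on C2, and both of its carbon-carbon double bonds are drawn trans. The partner, `CC[C:8](C)=[S:1]`, is a thiocarbonyl compound whose carbon C8 carries a methyl group and an ethyl group, with S1 as the sulfur double-bonded to it. On the product side stands a single molecule, `CC[C@:8]1(C)[C@@H:7](C)[CH:9]=[CH:4][C@@H:2](C)[S:1]1`. As drawn, from left to right, this step is a hetero-Diels-Alder reaction of a diene with a thiocarbonyl compound.

Reading the two sides against each other, two bonds are new: C7-C8 joins one diene end to the thiocarbonyl carbon, and C2-S1 joins the other diene end to the sulfur. C8-S1 drops to a single bond. C7-C9 drops to a single bond, C4-C2 drops to a single bond, and C9-C4 rises to a double bond. The new ring has six members, five carbons and one sulfur. The methyl-bearing carbons C7 and C2 flank the ring's double bond, while S1 lies between C2 and C8. The product is drawn with a defined configuration at C8, at C7 and at C2.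

By reaction energy is meant the difference between the separate, relaxed molecules of the two sides; one set of geometries, optimised at B3LYP-D3(BJ)/def2-SVP, serves both levels; all energies are electronic energies in the gas phase. The reaction energy of this step is -33.0 kcal/mol at B3LYP-D3(BJ)/def2-SVP, -36.4 kcal/mol at ωB97M-V/def2-TZVP: a shift of -3.4 kcal/mol. In this class, with 160 steps counted, the same change of level shifts the reaction energy by -3.8 kcal/mol in the median, by -5.9 kcal/mol to -1.6 kcal/mol in eight of ten; this step, not one of those counted, lies inside that span. For a further step of this class, take 3.8 kcal/mol off the value at B3LYP-D3(BJ)/def2-SVP, and the result estimates that step's reaction energy at ωB97M-V/def2-TZVP, allowing 2.2 kcal/mol, that span's farthest reach from its median; the margin tells how well the one level can stand in for the other in this class, not how accurate either is; the margin, 2.2 kcal/mol, is more than half of the median's 3.8 kcal/mol: the rule tells which way the reaction energy shifts rather than by how much. Worked on this step, -33.0 kcal/mol less 3.8 kcal/mol makes -36.8 kcal/mol, where ωB97M-V/def2-TZVP gives -36.4 kcal/mol, a gap of 0.4 kcal/mol, inside the margin; if the 3.8 kcal/mol is left out, the gap comes to 3.4 kcal/mol.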